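The bonds to be made and broken are read from the labelled atoms of `C=[C:3]=[C:4]([OH:9])[C:8]1(C)CO1>>[H]/[O+:9]=[C-:4]/[C:3](=C)[C:8]1(C)CO1`. What changes in this step is this: a carbon-carbon bond forms, a carbon-carbon bond breaks, a carbon-oxygen single bond becomes a double bond and a carbon-carbon double bond becomes a single bond; the class of this step holds steps that start from one molecule, taken from a public data set and computed anew, that share one pattern of such changes with it. Of a structure only the changing bonds, and which of them have an atom in common, decide on membership; 10 non-hydrogen atoms is the largest member's size. The bond to be made is C8-C3 and the bond to be broken is C8-C4: C8 exchanges C4 for C3 as its bonding partner. The reactant is a neutral allene with no formal charges, in which a terminal methylene carbon is double-bonded to C3 and C3 is double-bonded to C4. C3 bears no further group. C4 bears the hydroxyl oxygen O9 and is singly bonded to C8. C8 belongs to an epoxide, a three-membered ring of C8, a methylene carbon and an oxygen, and it also bears a methyl group. At the saddle point, C3, C4 and C8 form a three-membered ring, and O9 lies outside it. C4-O9 rises to a double bond and C4-C3 drops to a single bond. In the product, C3 bears C8 as its new substituent, and C4 has only two neighbours, C3 and O9, with a formal negative charge. O9 bears its hydrogen and a formal positive charge. B3LYP-D3(BJ)/def2-SVP, gas phase, for energies, geometries and harmonic frequencies alike; in this class one molecule passes through the saddle point, and both barriers count from the minimum at the reactant end of the path. The energy that vibrations keep at absolute zero, the zero-point energy, differs between starting point and saddle point: that difference is added to the electronic barrier. The electronic barrier of this step, 65.5 kcal/mol, becomes 64.1 kcal/mol with zero-point energy: the correction amounts to -1.4 kcal/mol. Among 65 steps of this class the correction runs from -2.5 kcal/mol to -1.4 kcal/mol in four cases of five, with -1.9 kcal/mol as its median; the step told here lies at the upper end of that range. With 1.9 kcal/mol taken off, the electronic barrier met the barrier with zero-point energy within 0.6 kcal/mol in at least four of five counted steps; the same serves for a further step of the class. Here: 65.5 kcal/mol less 1.9 kcal/mol leaves 63.6 kcal/mol, against 64.1 kcal/mol computed: 0.5 kcal/mol apart, inside the margin.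

How often such an estimate holds was counted on some computed cases of the class; for further cases it may hold less often.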